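In `CNC[CH:4](C)[CH:6](O)[OH:5]>>[H]/[O+]=[C-:6]/[OH:5].CNC[CH2:4]C`, C4-H6 forms. C6-H6 breaks. C6-C4 breaks too. A class means here the same pattern of bonds that form, break or change their order, between the same elements; its members are steps of two public data sets, computed anew.

The reactant `CNC[CH:4](C)[CH:6](O)[OH:5]` is an open chain with a secondary amine at one end and a carbon bearing two hydroxyl groups at the other. A methyl group sits on the nitrogen, and a methylene group links the nitrogen to C4. C4 bears one hydrogen, a methyl group, that methylene group and C6. C6 is the end of the chain: it bears H6, the hydroxyl oxygen O5, a second hydroxyl group whose oxygen has no label, and C4. The drawn reactant holds no ring and no formal charge, and C4 and C6 each have four single bonds. H6 passes from C6 to C4 in the same step that cuts the link between these two carbons, and one molecule becomes two. At the saddle point C4, C6 and H6 form a ring of three atoms, and C6-O5 lies outside it. The nitrogen, both methyl groups and the methylene group carry no bond that changes. C4 now bears a second hydrogen, in the amine `CCCNC`, which has a methyl group and a propyl group on its nitrogen. C6 is left in `[H]/[O+]=[C-:6]/[OH:5]` with the two oxygens as its sole partners, drawn with a formal negative charge on C6, a double bond to the unlabelled oxygen, which carries its hydrogen and a formal positive charge, and a single bond to O5, which keeps its hydrogen.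

Electronic energies in the gas phase, barriers from the minimum at the reactant end of the path; both levels on geometries from B3LYP-D3(BJ)/def2-SVP. At M06-2X/def2-TZVP this step's barrier is 82.8 kcal/mol, at ωB97M-V/def2-TZVP 83.0 kcal/mol: a move by +0.2 kcal/mol. Of its class 223 steps are computed alike: for them that move has a median of -0.8 kcal/mol, and eight of ten lie between -2.2 kcal/mol and -0.2 kcal/mol: this step lies over the upper end of that span. What to allow for on a next step of this class computed alike: 1.4 kcal/mol around the barrier at M06-2X/def2-TZVP with the class's median added, as in eight of ten or more of these steps. This step's own sum, 82.0 kcal/mol, misses its barrier at ωB97M-V/def2-TZVP by 1.0 kcal/mol: within the allowance; the allowance is the longer of the span's two sides, so a step beyond the span's nearer end can still lie within the allowance; taken as it is, the barrier at M06-2X/def2-TZVP misses that at ωB97M-V/def2-TZVP by 0.2 kcal/mol; this step is itself among the 223 steps counted.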